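`[CH2:2]([C:4]#[CH:1])[OH:8]`

Let us start at the board with the bonds. O8-H2 forms, while C2-H2 breaks and O8-C2 breaks. All of this happens at one carbon of `[CH2:2]([C:4]#[CH:1])[OH:8]`: C2 carries both the hydroxyl oxygen O8 and the hydrogen H2, and it hands both of them over, so that they leave joined to each other as water, `[OH2:8]`. What remains is a chain of three carbons, `[CH-:1]=[C:4]=[CH+:2]`, drawn with a positive charge at C2 and a negative charge at C1, and with C4 in the middle holding a double bond to each side. At the saddle point C2, H2 and O8 make up a ring of three atoms, and the carbon chain with its C4-C1 bond lies outside that ring.

We write the whole step once, `[CH2:2]([C:4]#[CH:1])[OH:8]>>[CH-:1]=[C:4]=[CH+:2].[OH2:8]`, and then we ask our questions. How high is the climb to a saddle point in which one carbon gives up two neighbours? How does that number read when the energy is taken again at the other levels? And what is the energy of the product side?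

Before any energy goes on the board we fix the convention: barriers are counted from the minimum at the reactant end of the path; unless something else is named they are given in electronic energy, in the gas phase, at B3LYP-D3(BJ)/def2-SVP.

For the climb itself, keeping the structures of the saddle point and of the minima on both sides as B3LYP-D3(BJ)/def2-SVP gave them, the barrier in electronic energy above the minimum at the reactant end of the path in the gas phase is 74.3 kcal/mol at B3LYP-D3(BJ)/def2-SVP, 74.5 kcal/mol at B3LYP/def2-SVP and 81.8 kcal/mol at M06-2X/def2-TZVP. We take the two further levels in turn, beginning with the one that shares its basis set with the geometry's own level. For this one, in electronic energy in the gas phase, the change from B3LYP-D3(BJ)/def2-SVP to B3LYP/def2-SVP//B3LYP-D3(BJ)/def2-SVP moves the barrier, counted from the minimum at the reactant end of the path, by 0.2 kcal/mol, which counts as about the same. For the remaining level, in electronic energy in the gas phase, the change from B3LYP-D3(BJ)/def2-SVP to M06-2X/def2-TZVP//B3LYP-D3(BJ)/def2-SVP raises the barrier, counted from the minimum at the reactant end of the path, by 7.5 kcal/mol.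

Now we turn to the far end of the path, where water and the three-carbon fragment have come apart. The geometry's own level yields a 70.7 kcal/mol reaction energy in electronic energy between the minima at the two ends of the path at B3LYP-D3(BJ)/def2-SVP in the gas phase. Next on the board comes a 71.0 kcal/mol reaction energy in electronic energy between the minima at the two ends of the path at B3LYP/def2-SVP//B3LYP-D3(BJ)/def2-SVP in the gas phase. We close the column with a 75.3 kcal/mol reaction energy in electronic energy between the minima at the two ends of the path at M06-2X/def2-TZVP//B3LYP-D3(BJ)/def2-SVP in the gas phase.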